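`O=[C:6]=[CH:7]Cl.CC(C)[CH:5]=[O:2]>>CC(C)[C@@H:5]1[C@@H:7](Cl)[C:6](=O)[O:2]1`

`O=[C:6]=[CH:7]Cl.COC(=O)[CH:5]=[O:2]>>COC(=O)[C@@H:5]1[C@@H:7](Cl)[C:6](=O)[O:2]1`

The two reactions drawn here belong to one class: read from left to right, each is a [2+2] cycloaddition of a ketene with a carbonyl compound to a beta-lactone.

The isopropyl member and the methoxycarbonyl member share one ketene, chloroketene. In it C6 is the central carbon, double-bonded to its oxygen and to C7, and C7 carries the chlorine and one hydrogen. The partner in each case is an aldehyde, with C5 and O2 as its carbonyl carbon and oxygen. In both reactions two bonds form: C7-C5 and C6-O2. C7-C6 drops to a single bond, C5-O2 drops to a single bond, and neither pair of atoms comes apart. The aldehyde of the isopropyl member is isobutyraldehyde, with an isopropyl group on C5. The aldehyde of the methoxycarbonyl member is methyl glyoxylate, with a methoxycarbonyl group on C5. That group is the one change between the two reactions, and it sits directly on a reacting atom, the carbon that takes the new bond to C7. Each product holds a four-membered ring of three carbons and one oxygen. Around that ring the atoms run C5, C7, C6, O2 and back to C5, with C6 as the lactone carbonyl carbon and the changed group still on C5.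

All barriers here come from one level, B3LYP-D3(BJ)/def2-SVP, in the gas phase; gaps of 1.0 kcal/mol or less are left uncalled; for either member a barrier is the height above the separated molecules; each structure is optimised at B3LYP-D3(BJ)/def2-SVP, and the harmonic frequencies are computed on it at the same level; a free energy here means 298.15 K and an ideal gas at 1 atm for every molecule; two freely moving molecules have become one body at the saddle point, which trades translation and rotation for vibration, and the free energy counts this trade where the electronic energy does not.

In electronic energy the calculation gives 12.5 kcal/mol for the isopropyl member and 11.2 kcal/mol for the methoxycarbonyl member; between the two lies a gap of 1.3 kcal/mol, the methoxycarbonyl member being the lower.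

In free energy one finds a barrier of 26.3 kcal/mol for the isopropyl member and of 25.1 kcal/mol for the methoxycarbonyl member; between the two lies a gap of 1.2 kcal/mol, the methoxycarbonyl member being the lower.

The isopropyl member's barrier moves by +13.8 kcal/mol from electronic energy to free energy, the methoxycarbonyl member's by +13.9 kcal/mol; with its sign, as the methoxycarbonyl member's barrier less the isopropyl member's, the gap reads -1.3 kcal/mol and then -1.2 kcal/mol: a move of 0.1 kcal/mol.

Taking the counted pairs of the class together, 461 pairs of 357 reactions, 14.1 kcal/mol is the median size of a barrier's move and 0.3 kcal/mol that of a gap's; eight of ten gaps move by 0.8 kcal/mol or less; the order that is called in electronic energy, in 338 pairs, stands in free energy in 325, is turned round in none and is too close to call in 13; this pair is one of those counted.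

If a further pair of this class is in question, take the gap in electronic energy as the estimate of the gap in free energy, usually to within 0.8 kcal/mol; a single barrier is another matter: its median move, 14.1 kcal/mol, is at least twice the gap's, 0.3 kcal/mol; none of these numbers says how accurate the harmonic treatment is.

This pair's own move of the gap, 0.1 kcal/mol, lies within the 0.8 kcal/mol that covers eight cases of ten; the order of the two holds, with the methoxycarbonyl member the lower in electronic energy as in free energy.

How often such an estimate holds was counted on some computed cases of the class; for further cases it may hold less often.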